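Question: for the ring closure `C/[N+:1]([CH2-:9])=[CH:5]\C#N.C[C:4]#[C:8]CO>>C[N:1]1[CH2:9][C:4](C)=[C:8](CO)[C@@H:5]1C#N`, how high is the barrier at the level of the geometry, and what do the other levels give for the same step?

Answer. Two bonds have to be made: C5-C8 forms and C9-C4 forms. Nothing is broken outright. C8-C4, drawn as a triple bond in the alkyne `C[C:4]#[C:8]CO`, drops to a double bond in the ring, and N1-C5 drops from a double bond to a single bond. C9-N1, drawn as a single bond on both sides, needs no word from the drawing. The partner of the alkyne is `[CH2-:9]/[N+:1](C)=[CH:5]/C#N`, drawn with a positive nitrogen N1 between the negative methylene carbon C9 and the carbon C5 that bears the cyano group. C9 and C5 are the two ends of this three-atom unit, and C4 and C8 are the two alkyne carbons, C4 with the methyl group and C8 with the hydroxymethyl group. Joining end to end closes the five-membered ring of `CC1=C(CO)[C@H](C#N)N(C)C1`, in which the formal charges are gone.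

What stays open after reading the drawings? How high is the saddle point above the two molecules, what does the ring closure return in energy, and how does the barrier differ from level to level?

The convention comes before any number: unless something else is named, an energy here is an electronic energy at B3LYP-D3(BJ)/def2-SVP in the gas phase, and a barrier is counted from the separated molecules. For the geometry's own level the answer is a 0.6 kcal/mol barrier in electronic energy above the separated molecules at B3LYP-D3(BJ)/def2-SVP in the gas phase. The ring closure comes with a reaction energy of -73.9 kcal/mol in electronic energy between the separate, relaxed molecules of the two sides at B3LYP-D3(BJ)/def2-SVP in the gas phase.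

The optimised structures are kept as they are for everything that comes now. Taking the two levels of one family in turn, the calculation finds a 0.9 kcal/mol barrier in electronic energy above the separated molecules at M06-2X/6-31G(d)//B3LYP-D3(BJ)/def2-SVP in the gas phase. In electronic energy in the gas phase, the change from B3LYP-D3(BJ)/def2-SVP to M06-2X/6-31G(d)//B3LYP-D3(BJ)/def2-SVP moves the barrier, counted from the separated molecules, by 0.3 kcal/mol, which counts as about the same. Its energy of reaction is a reaction energy of -80.7 kcal/mol in electronic energy between the separate, relaxed molecules of the two sides at M06-2X/6-31G(d)//B3LYP-D3(BJ)/def2-SVP in the gas phase.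

Next stands a 2.0 kcal/mol barrier in electronic energy above the separated molecules at M06-2X/6-311+G(d,p)//B3LYP-D3(BJ)/def2-SVP in the gas phase. In electronic energy in the gas phase, the change from B3LYP-D3(BJ)/def2-SVP to M06-2X/6-311+G(d,p)//B3LYP-D3(BJ)/def2-SVP raises the barrier, counted from the separated molecules, by 1.4 kcal/mol. The two sides are then separated by a reaction energy of -74.6 kcal/mol in electronic energy between the separate, relaxed molecules of the two sides at M06-2X/6-311+G(d,p)//B3LYP-D3(BJ)/def2-SVP in the gas phase.

The remaining level yields a 3.3 kcal/mol barrier in electronic energy above the separated molecules at ωB97X-D/6-311+G(d,p)//B3LYP-D3(BJ)/def2-SVP in the gas phase, beside a reaction energy of -77.9 kcal/mol in electronic energy between the separate, relaxed molecules of the two sides at ωB97X-D/6-311+G(d,p)//B3LYP-D3(BJ)/def2-SVP in the gas phase. In electronic energy in the gas phase, the change from B3LYP-D3(BJ)/def2-SVP to ωB97X-D/6-311+G(d,p)//B3LYP-D3(BJ)/def2-SVP raises the barrier, counted from the separated molecules, by 2.7 kcal/mol.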